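`O=c1o[cH:3][c:7](-c2ccccc2)[cH:4][cH:5]1.CS[C:2]#[CH:8]>>CS[C:2]1=[CH:8][C@@H:5]2C(=O)O[C@H:3]1[C:7](c1ccccc1)=[CH:4]2`

`O=c1o[cH:3][c:7](-c2ccccc2)[cH:4][cH:5]1.[CH:8]#[CH:2]>>O=C1O[C@H:3]2[C:7](c3ccccc3)=[CH:4][C@@H:5]1[CH:8]=[CH:2]2`

Read from left to right, both reactions drawn here are of one class: each is a Diels-Alder reaction of a 2-pyrone with an alkyne.

One group separates the two reactions: the methylthio member has a methylthio group on C2 of its alkyne, and the hydrogen member has a plain hydrogen on that same atom. Everything else is the same. The shared partner is a pyrone, a six-membered lactone ring made of one oxygen, the carbonyl carbon and the four carbons C3, C7, C4 and C5, with a phenyl group on C7. C3 is bonded to the ring oxygen, and C5 is bonded to the carbonyl carbon. The alkyne supplies C2 and C8, and C8 carries a hydrogen in both members; the hydrogen member's alkyne is acetylene itself.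

Two new carbon-carbon bonds form in both reactions: C5-C8 and C3-C2. No bond breaks as drawn. C5-C4 drops to a single bond, C7-C3 drops to a single bond, C4-C7 rises to a double bond, and the C8-C2 triple bond ends up as a double bond. The changed group stands directly on a reacting atom: C2 is one end of the new C3-C2 bond. The phenyl group stays on C7, which takes no new bond. Each product is a bicyclic lactone with C3 and C5 as bridgeheads, joined by three bridges: the C4-C7 alkene, the C8-C2 alkene, and the ester link of ring oxygen and carbonyl carbon.

Which barrier is the lower is said only for gaps over 1.0 kcal/mol; a barrier means, for both members, the height above the separated molecules; all barriers here are electronic energies in the gas phase; the energies at both levels rest on the geometries optimised at B3LYP-D3(BJ)/def2-SVP. The barriers at B3LYP/def2-SVP are 25.1 kcal/mol for the methylthio member and 24.8 kcal/mol for the hydrogen member: the two lie 0.3 kcal/mol apart, too close to call. The methylthio member comes to a barrier of 14.7 kcal/mol at B3LYP-D3(BJ)/def2-SVP, the hydrogen member to one of 17.6 kcal/mol; the methylthio member's is the lower by 2.9 kcal/mol. From B3LYP/def2-SVP to B3LYP-D3(BJ)/def2-SVP the methylthio member's barrier moves by -10.4 kcal/mol and the hydrogen member's by -7.2 kcal/mol; with its sign, as the hydrogen member's barrier less the methylthio member's, the gap reads -0.3 kcal/mol and then +2.9 kcal/mol: a move of 3.2 kcal/mol. Over 533 counted pairs, made of 315 reactions of this class, 9.3 kcal/mol is the median size of a barrier's move and 0.9 kcal/mol that of a gap's; eight of ten gaps move by 2.0 kcal/mol or less; among the 329 pairs with a called gap at B3LYP/def2-SVP the order is the same at B3LYP-D3(BJ)/def2-SVP for 238, the other way round for 6 and too close to call for 85; this pair is among those counted. If a further pair of this class is in question, the estimate of the gap at B3LYP-D3(BJ)/def2-SVP is the gap at B3LYP/def2-SVP, to within 2.0 kcal/mol in eight cases of ten; a barrier by itself moves by 9.3 kcal/mol in the median, at least twice as far as a gap (0.9 kcal/mol); what is counted is how the change of level carries through a pair, not the error of either level. Here the gap moves by 3.2 kcal/mol and so lies beyond the 2.0 kcal/mol that eight of ten keep; too close to call at B3LYP/def2-SVP, the pair's order is called at B3LYP-D3(BJ)/def2-SVP: the methylthio member has the lower barrier.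

How often such an estimate holds was counted on some computed cases of the class; for further cases it may hold less often.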